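The step as drawn is `C[C@@H:2]1[CH:3]=[C:6](C(F)(F)F)[CH2:4][S:9]1(=O)=O>>C/[CH:2]=[CH:3]/[C:6](C(F)(F)F)=[CH2:4].O=[S:9]=O`. C2 carries a methyl group and one hydrogen, and it is bonded to S9. Next to it stands C3, which carries one hydrogen and is drawn with a double bond to C6. C6 bears the trifluoromethyl group, and C4 is a methylene end that joins C6 to S9. S9 itself holds two oxygens. The drawn ring has five members.

As drawn, from left to right, this step is a cheletropic loss of sulfur dioxide from a 3-sulfolene to a diene.

Which bonds does that touch? On the left stands the ring `C[C@@H:2]1[CH:3]=[C:6](C(F)(F)F)[CH2:4][S:9]1(=O)=O`, on the right the diene `[CH2:4]=[C:6](/[CH:3]=[CH:2]/C)C(F)(F)F` beside `O=[S:9]=O`. C2-S9 breaks and C4-S9 breaks. C2-C3 rises to a double bond, C6-C4 rises to a double bond, and C3-C6 drops to a single bond. The two oxygens stay on S9 and leave with it.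

How would the path run, judged from the structures alone? The forecaster reasoned that the sulfur would leave as a bent molecule with its own lone pair. It concluded that nothing in the fragment would need further rearrangement and that the step should pass a single transition state in one stage with no intermediate.

Would the two bonds to sulfur go alike? The forecaster argued that they would differ. It reasoned that C2 would hold the weaker bond to sulfur as the more substituted carbon, and that it would better support the partial radical or cation-like character in the ring carbons. It expected C2-S9 to stretch ahead of C4-S9. The forecaster thought the trifluoromethyl group on C6 would add only a slight push in that direction.

How high would the path go, and where would its top lie? The forecaster assumed a roughly thermoneutral profile in electronic energy, and it inferred that the transition state should sit roughly midway between the ring and the separated products. It judged that the step would be accessible on heating but would not be easy, and it guessed a figure for the barrier.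

Now to the calculation. Energies are given in electronic energy at B3LYP-D3(BJ)/def2-SVP in the gas phase, unless something else is named, and a barrier is counted from the minimum at the reactant end of the path. As for the bonds, the bond orders are of Wiberg's kind, in the IAO basis.

What happens to the two bonds to sulfur along the path? The atoms to watch are S9 and its two carbon neighbours. At 50% of the stretch of the path in which the bonds change the electronic energy at B3LYP-D3(BJ)/def2-SVP in the gas phase is 19.7 kcal/mol above the minimum at the reactant end of the path, with C2-S9 at 2.37 Å (bond order 0.33), C4-S9 at 2.19 Å (0.43).

How do the two bonds stand to each other along the stretch? C2-S9 is half changed at 46% of the stretch of the path in which the bonds change, and C4-S9 is half changed at 54% of that stretch. As to the sequence, the blind forecast that C2-S9 would change before C4-S9 along the path has the numbers leaning in its favour: they put C2-S9 ahead, though not by enough on every measure for a firm call.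

Where is the top of the climb, and how high is it? The transition state lies at 55% of the stretch of the path in which the bonds change. The calculation finds a barrier in electronic energy above the minimum at the reactant end of the path at B3LYP-D3(BJ)/def2-SVP in the gas phase that comes to 20.1 kcal/mol. Beside it stands a barrier in electronic energy above the minimum at the reactant end of the path at ωB97M-V/def2-TZVP//B3LYP-D3(BJ)/def2-SVP in the gas phase that comes to 33.3 kcal/mol. On the height, the blind forecast of 33.0 kcal/mol for the barrier in electronic energy above the minimum at the reactant end of the path at B3LYP-D3(BJ)/def2-SVP in the gas phase came out 12.9 kcal/mol too high. The blind forecast that the transition state would be central holds: judged by how far the bond changes have come, the transition state is central.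

Is there anything between the ring and the separated products on this path, and how many stages does it run in? The forecast that the path would run in one stage holds: along the path the bonds change in one stage.

What is left of the bonds to S9 at the far side of the stretch? The same two distances are the ones to read. At 97% of the stretch of the path in which the bonds change the electronic energy at B3LYP-D3(BJ)/def2-SVP in the gas phase is 10.6 kcal/mol above the minimum at the reactant end of the path, with C2-S9 at 2.83 Å (bond order 0.06), C4-S9 at 2.84 Å (0.06). The point at 97% of that stretch is not the path's end: its energy stands 10.2 kcal/mol above the minimum at the product end of the path. The step has a reaction energy in electronic energy between the minima at the two ends of the path at B3LYP-D3(BJ)/def2-SVP in the gas phase that comes to 0.4 kcal/mol. On the same geometries the more reliable ωB97M-V/def2-TZVP gives this step a reaction energy of +12.2 kcal/mol.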